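Which bonds have to be made and broken in `CCC[C:5]#[N+:7][S-:4].C1CC1[CH:9]=[CH2:1]>>CCC[C:5]1=[N:7][S:4][CH2:1][C@H:9]1C1CC1`? Two new bonds form, C5-C9 and S4-C1. C9-C1 drops to a single bond, and you can see that C5-N7, drawn triple on the left, is drawn double on the right. The new bonds tie both ends of the three-atom chain to the two alkene carbons. Now look at the product, `CCC[C:5]1=[N:7][S:4][CH2:1][C@H:9]1C1CC1`: it carries a five-membered ring, with the propyl group on C5 and the cyclopropyl group on C9.

As drawn, from left to right, this step is a 1,3-dipolar cycloaddition of a nitrile sulfide to an alkene.

Where was the geometry found? The saddle point and the minima on both sides were optimised at B3LYP-D3(BJ)/def2-SVP in gas phase, and every other level here is a single point on those geometries. So you have two questions. How high is the barrier at each level? And how far does each figure stand from the one at the geometry's own level?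

Throughout, energies are given in electronic energy at B3LYP-D3(BJ)/def2-SVP in the gas phase, unless something else is named, and a barrier is counted from the separated molecules. For the climb to the saddle point, the calculation gives a barrier of 6.7 kcal/mol in electronic energy above the separated molecules at B3LYP-D3(BJ)/def2-SVP in the gas phase. What happens if you take the dispersion term away and keep the basis set? That single point brings a barrier of 14.9 kcal/mol in electronic energy above the separated molecules at B3LYP/def2-SVP//B3LYP-D3(BJ)/def2-SVP in the gas phase. Now put the dispersion term back and change the basis set, and you have a barrier of 9.2 kcal/mol in electronic energy above the separated molecules at B3LYP-D3(BJ)/def2-TZVP//B3LYP-D3(BJ)/def2-SVP in the gas phase. The last single point, with another functional and another basis set, comes to a barrier of 10.5 kcal/mol in electronic energy above the separated molecules at M06-2X/6-31G(d)//B3LYP-D3(BJ)/def2-SVP in the gas phase.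

Now the reaction energies, in the same order of levels. You start from a reaction energy of -42.4 kcal/mol in electronic energy between the separate, relaxed molecules of the two sides at B3LYP-D3(BJ)/def2-SVP in the gas phase. Next comes a reaction energy of -33.8 kcal/mol in electronic energy between the separate, relaxed molecules of the two sides at B3LYP/def2-SVP//B3LYP-D3(BJ)/def2-SVP in the gas phase. The third single-point figure is a reaction energy of -38.8 kcal/mol in electronic energy between the separate, relaxed molecules of the two sides at B3LYP-D3(BJ)/def2-TZVP//B3LYP-D3(BJ)/def2-SVP in the gas phase. The series closes with a reaction energy of -47.6 kcal/mol in electronic energy between the separate, relaxed molecules of the two sides at M06-2X/6-31G(d)//B3LYP-D3(BJ)/def2-SVP in the gas phase.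

So what separates each barrier from the geometry's own level? Begin with the dispersion term: at B3LYP-D3(BJ)/def2-SVP, in electronic energy, the D3(BJ) dispersion term lowers the barrier, counted from the separated molecules, by 8.3 kcal/mol. Turn next to the basis set: set against B3LYP-D3(BJ)/def2-SVP, B3LYP-D3(BJ)/def2-TZVP//B3LYP-D3(BJ)/def2-SVP raises the barrier, counted from the separated molecules, by 2.5 kcal/mol, both in electronic energy in the gas phase. And for the remaining level, set against B3LYP-D3(BJ)/def2-SVP, M06-2X/6-31G(d)//B3LYP-D3(BJ)/def2-SVP raises the barrier, counted from the separated molecules, by 3.8 kcal/mol, both in electronic energy in the gas phase. Outside that comparison, ωB97M-V/def2-TZVP, which benchmarks usually find more accurate, gives this step a reaction energy of -49.6 kcal/mol on the same geometries. ωB97M-V/def2-TZVP also gives this step a barrier of 11.1 kcal/mol, though there it is not clearly the better level.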